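`C[C:5](/[CH:6]=[C:3](/c1cccc(C(F)(F)F)c1)[CH:7]=[CH2:4])=[C:1]=O`

C1-C4 is the bond that has to be made in `C[C:5](/[CH:6]=[C:3](/c1cccc(C(F)(F)F)c1)[CH:7]=[CH2:4])=[C:1]=O>>C[C:5]1=[CH:6][C:3](c2cccc(C(F)(F)F)c2)=[CH:7][CH2:4][C:1]1=O`. As drawn, from left to right, this step is a six-electron ring closure of a dienylketene to a cyclohexa-2,4-dienone.

On the left stands an open chain. C1 is the ketene carbon: it carries the oxygen by a double bond and is doubly bonded to C5. C5 bears a methyl group and is singly bonded to C6, a carbon with one hydrogen, which is doubly bonded to C3. C3 bears the aryl substituent, a phenyl ring with a trifluoromethyl group meta to the point of attachment, and is singly bonded to C7. C7 has one hydrogen and is doubly bonded to C4, a methylene end. On the right the same atoms form a ring, running C1, C5, C6, C3, C7, C4 and back to C1 through the new bond. C1 is now a ketone carbon, bonded to oxygen, C5 and C4. C4 is a ring methylene between C7 and C1. No pair of atoms bonded on the left stands unbonded on the right. C1-C5 drops to a single bond, C6-C3 drops to a single bond, and C7-C4 drops to a single bond. C5-C6 rises to a double bond, and C3-C7 rises to a double bond.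

By reaction energy is meant the difference between the minima at the two ends of the path; both levels are run on one set of geometries, from B3LYP-D3(BJ)/def2-SVP; all energies are electronic energies in the gas phase. This step's reaction energy reads -32.8 kcal/mol at B3LYP-D3(BJ)/def2-SVP and -29.9 kcal/mol at B3LYP-D3(BJ)/def2-TZVP; the shift is +2.9 kcal/mol. In this class, with 67 steps counted, shifts run from +2.2 kcal/mol to +3.1 kcal/mol in eight cases of ten, with a median of +2.7 kcal/mol; this step, one of those counted, lies inside that span. On a further step of the class, the estimate of the reaction energy at B3LYP-D3(BJ)/def2-TZVP is the value at B3LYP-D3(BJ)/def2-SVP plus 2.7 kcal/mol, usually to within 0.5 kcal/mol, as far as that span reaches from the median; what the margin covers is the shift's spread among the counted steps, not the error of either level. Worked on this step, -32.8 kcal/mol plus 2.7 kcal/mol makes -30.1 kcal/mol, against -29.9 kcal/mol at B3LYP-D3(BJ)/def2-TZVP, 0.2 kcal/mol away, inside the margin.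

How often such an estimate holds was counted on some computed cases of the class; for further cases it may hold less often.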